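`CCC[C:4]1=[C:2](OC)[CH2:8][S:9](=O)(=O)[CH2:1]1`

I begin with the bonds that have to break, C8-S9 and C1-S9, in the step as drawn: `CCC[C:4]1=[C:2](OC)[CH2:8][S:9](=O)(=O)[CH2:1]1>>CCC[C:4]([C:2](OC)=[CH2:8])=[CH2:1].O=[S:9]=O`. Three carbon-carbon bonds change as well. C8-C2 rises to a double bond. C4-C1 rises to a double bond. C2-C4 drops to a single bond. Now I count the ring on the left: C4, C2, C8, S9, C1. That makes five atoms. S9 carries two oxygens and leaves with both of them. C2 keeps its methoxy group. C4 keeps its propyl chain. C8 and C1 become the two methylene ends of the diene.

The step drawn here, read from left to right, is a cheletropic loss of sulfur dioxide from a 3-sulfolene to a diene.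

I have one saddle point for this step. It and the minima on both sides were optimised at B3LYP-D3(BJ)/def2-SVP. Every other level here is a single point on those structures. Two questions stay open. How high is the barrier at each level? How far does each single point lie from the geometry's own level?

Energies are given in electronic energy at B3LYP-D3(BJ)/def2-SVP in the gas phase, unless something else is named, and a barrier is counted from the reactant at its lowest located minimum. I start with the geometry's own level, where the calculation finds a barrier of 17.6 kcal/mol in electronic energy above the reactant at its lowest located minimum at B3LYP-D3(BJ)/def2-SVP in the gas phase. What does M06-2X/6-31G(d) give on those structures? It gives a barrier of 26.7 kcal/mol in electronic energy above the reactant at its lowest located minimum at M06-2X/6-31G(d)//B3LYP-D3(BJ)/def2-SVP in the gas phase. And PBE0-D3(BJ)/def2-TZVP, the second single point? Computed there, the step has a barrier of 28.9 kcal/mol in electronic energy above the reactant at its lowest located minimum at PBE0-D3(BJ)/def2-TZVP//B3LYP-D3(BJ)/def2-SVP in the gas phase.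

Now the right-hand side. The diene `C=C(CCC)C(=C)OC` and `O=S=O` stand there as separate molecules. What energy lies between them and the ring on the left? I keep the same order of levels. I begin with a 6.6 kcal/mol reaction energy in electronic energy between the separate, relaxed molecules of the two sides at B3LYP-D3(BJ)/def2-SVP in the gas phase. Next I note a 13.2 kcal/mol reaction energy in electronic energy between the separate, relaxed molecules of the two sides at M06-2X/6-31G(d)//B3LYP-D3(BJ)/def2-SVP in the gas phase. Then I write down a 23.0 kcal/mol reaction energy in electronic energy between the separate, relaxed molecules of the two sides at PBE0-D3(BJ)/def2-TZVP//B3LYP-D3(BJ)/def2-SVP in the gas phase.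

I return to the barrier and set each single point against the geometry's own level, in that same order. Set against B3LYP-D3(BJ)/def2-SVP, M06-2X/6-31G(d)//B3LYP-D3(BJ)/def2-SVP raises the barrier, counted from the reactant at its lowest located minimum, by 9.1 kcal/mol, both in electronic energy in the gas phase. Set against B3LYP-D3(BJ)/def2-SVP, PBE0-D3(BJ)/def2-TZVP//B3LYP-D3(BJ)/def2-SVP raises the barrier, counted from the reactant at its lowest located minimum, by 11.3 kcal/mol, both in electronic energy in the gas phase. Outside that comparison, ωB97M-V/def2-TZVP, which benchmarks usually find more accurate, gives this step a barrier of 30.8 kcal/mol and a reaction energy of +15.0 kcal/mol on the same geometries.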